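The pyrazole ring stays intact on both sides of this step. The fused ring system stays intact too, and the isobutyl chain, the pyridine ring and the amino group all ride along.

I draw the molecule: `C[CH:9](C)C[n:4]1nc[cH:2][c:3]1-[c:8]1[cH:6]c(-c2cccnc2)n2ncnc([NH2:1])[c:7]21`.

No bond forms or breaks: this is a biaryl-type turn through the plane.

C3 belongs to the pyrazole ring. C8 belongs to the pyrrole part of a fused pyrrolotriazine. The bond C3-C8 joins them, and I take it as my axis.

Of the four atoms beside the axis, C7 belongs to a fused ring, C6 bears a hydrogen, N4 bears a methylene carbon and C2 bears a hydrogen.

I follow the substituents outward. The isobutyl chain runs on to a methine carbon, and that carbon holds H9. The amino group sits on the triazine carbon bonded to C7, and it holds H1. The pyridine ring hangs from the carbon bonded to C6, at the outer edge of the fused system. I set it aside for now.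

The drawing leaves me with questions. How far apart do the ring planes lean at rest? Does the ring stay fully in the plane at the top of the climb? Does the axis bond stretch under the turn? Does the outer angle at C3 open? Which atoms pass each other, and which hydrogens come nearest? How much energy does the passage cost, and do the two resting forms differ?

I start with the shape.

In the first minimum the twist of one ring against the other is about 70°, at the transition state 18°, in the second minimum about 70°. The dihedral angle N4-C3-C8-C7 measures 157° at the transition state. C3-C8 stays at 1.47 Å throughout. The angle C2-C3-C8 reads 132° at the transition state, against 131° in the first minimum and 131° in the second minimum.

Now I picture the passage itself.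

In the flat form N4 lines up with C6, and C2 with C7.

A second flat form, N4 beside C7, was left out.

I look first along the edge that carries the isobutyl chain. The nearest approach on that side is H9···H6 at 2.01 Å.

I move across to the edge with the amino group. H2···H1 at 1.77 Å is the closest contact on its side at the transition state.

Last come the energies.

Read each energy as a gas-phase electronic energy and each barrier as the height above the first minimum.

Behind the numbers is a neural network potential, OrbMol v2, built to match ωB97M-V/def2-TZVPD; only one starting conformer was followed.

The two minima lie 0.2 kcal/mol apart, too little to call one the lower.

The turn costs a climb of 12.3 kcal/mol to the saddle point.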